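Let me begin with what the forecaster could see: the structures, the bonds that change, the level, the medium and the question asked. What it could not see was any number from the calculation. You are looking at the same drawing: `Fc1c2c(ccc1)c(O)c(C(NCCCCCCCC)=O)c[n:4]2.[CH2:9](C=C)[Br:1]>>C(CCCNC(=O)c1c(O)c2cccc(F)c2[n+:4]([CH2:9]C=C)c1)CCCC.[Br-:1]`.

What happens here is an SN2 attack on an alkyl halide by a pyridine-type ring nitrogen.

Read the structures with me. The substrate has two fused six-membered rings, and N4 is the ring nitrogen. Those rings carry a fluorine, a hydroxyl group and an amide group with an octyl chain. In the allyl bromide, C9 is the methylene carbon, bonded to Br1 and to the vinyl group. The N4-C9 bond forms and the C9-Br1 bond breaks. In the product, N4 bears a formal positive charge and bromide stands alone as the anion.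

So what would you reason from this? The forecaster reasoned that two neutral partners give a cation and a bromide anion, and it thought that this growing charge separation should raise the barrier. The forecaster argued that the vinyl group beside C9 should help at the transition state, and it judged bromide a good leaving group. It reasoned that the fluorine and the amide group would draw density from N4. It thought the hydroxyl group would give some density back. The forecaster concluded with one figure for the barrier. For the geometry it expected C9-Br1 to be clearly stretched and N4-C9 to be longer than in the product.

Now to the calculation. A neural network potential named OrbMol v2 produced both energies and geometries. The zero is the complex of the two partners, with gas-phase electronic energy, unless said otherwise.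

How high is the climb? The calculation returns a barrier of 35.6 kcal/mol, and the blind guess of 24.0 kcal/mol for the barrier lay 11.6 kcal/mol too low. The path began from a single starting conformer.

What angle do the attacking and departing atoms make at C9? The computed structure has an angle N4-C9-Br1 of 166° in the transition state.

How far have the two bonds changed? Wiberg bond orders and charges were taken from GFN2-xTB. There you read N4-C9 with a bond order of 0.45 at the saddle and C9-Br1 with a bond order of 0.34.

What of the lengths, beginning with N4-C9? In the product you find an N4-C9 separation of 1.50 Å at the path's end. The saddle point shows N4-C9 at 1.90 Å in the transition state. The guess of 2.05 Å for N4-C9 ended up 0.15 Å too long.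

Now C9-Br1. The reactant side has C9-Br1 at 1.96 Å at the path's start. In the optimised saddle point you see C9-Br1 measuring 2.67 Å in the transition state, and the guess of 2.50 Å for C9-Br1 ended up 0.17 Å too short. The potential aims to copy ωB97M-V with def2-TZVPD.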